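In `C1COC(C[C:3](=[O:2])[CH2:7][SiH3:6])O1>>C1COC(C[C:3]([O:2][SiH3:6])=[CH2:7])O1` we have to make Si6-O2 and break Si6-C7. The drawing asks for two changes beside those: C7-C3 rises to a double bond and C3-O2 drops to a single bond. So the silicon leaves C7 and ends on O2, and C3 stands between those two atoms. C3 also carries a methylene link to a five-membered ring with two oxygens, and that ring is drawn alike on both sides. As drawn, from left to right, this step is a 1,3-shift of a silyl group from carbon to oxygen.

We have a saddle point between two minima, and we want to know how high it stands. But high in what sense? Which kind of energy do we quote, and at which level? Let us take those questions in turn and write the figures on the board one under the other.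

We need a convention before the first figure: unless something else is named, an energy here is an electronic energy at ωB97M-V/def2-TZVP on geometries from B3LYP-D3(BJ)/def2-SVP in the gas phase, and a barrier is counted from the reactant at its lowest located minimum. On that footing the calculation gives a barrier in electronic energy above the reactant at its lowest located minimum at ωB97M-V/def2-TZVP//B3LYP-D3(BJ)/def2-SVP in the gas phase that comes to 28.3 kcal/mol.

That is the bare electronic energy, and now we walk through the kinds of energy one at a time. Zero-point energy is the energy of vibration that a molecule retains even in its lowest vibrational state. With that term in the count we have a barrier in electronic energy with zero-point energy above the reactant at its lowest located minimum at ωB97M-V/def2-TZVP//B3LYP-D3(BJ)/def2-SVP in the gas phase that comes to 27.2 kcal/mol. The next kind on the board is enthalpy, where the calculation arrives at a barrier in enthalpy above the reactant at its lowest located minimum at ωB97M-V/def2-TZVP//B3LYP-D3(BJ)/def2-SVP in the gas phase that comes to 27.1 kcal/mol. Free energy comes after it, and here we write a barrier in free energy (harmonic, 1 atm) above the reactant at its lowest located minimum at ωB97M-V/def2-TZVP//B3LYP-D3(BJ)/def2-SVP in the gas phase that comes to 26.5 kcal/mol. What happens when the low modes are handled differently? Treating them after Grimme, we get a barrier in free energy (low modes after Grimme, 1 atm) above the reactant at its lowest located minimum at ωB97M-V/def2-TZVP//B3LYP-D3(BJ)/def2-SVP in the gas phase that comes to 27.0 kcal/mol. That leaves the standard state. Harmonic free energy for the other standard state stands as a barrier in free energy (harmonic, 1 M) above the reactant at its lowest located minimum at ωB97M-V/def2-TZVP//B3LYP-D3(BJ)/def2-SVP in the gas phase that comes to 26.5 kcal/mol. With the low modes after Grimme once again, the board shows a barrier in free energy (low modes after Grimme, 1 M) above the reactant at its lowest located minimum at ωB97M-V/def2-TZVP//B3LYP-D3(BJ)/def2-SVP in the gas phase that comes to 27.0 kcal/mol.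

Now we go back to the bare electronic energy and keep the geometries fixed. What does each level give for this step? On the geometries optimised at B3LYP-D3(BJ)/def2-SVP, the saddle point's and those of the minima on both sides, the barrier in electronic energy above the reactant at its lowest located minimum in the gas phase comes to 33.7 kcal/mol at B3LYP-D3(BJ)/def2-SVP, 30.2 kcal/mol at B3LYP-D3(BJ)/def2-TZVP, 27.9 kcal/mol at PBE0-D3(BJ)/def2-TZVP, 34.4 kcal/mol at ωB97X-D/def2-SVP and 28.3 kcal/mol at ωB97M-V/def2-TZVP. Three shifts against the level of the geometries themselves go on the board beside that row. In electronic energy in the gas phase, the change from B3LYP-D3(BJ)/def2-SVP to B3LYP-D3(BJ)/def2-TZVP//B3LYP-D3(BJ)/def2-SVP lowers the barrier, counted from the reactant at its lowest located minimum, by 3.5 kcal/mol. Next, in electronic energy in the gas phase, the change from B3LYP-D3(BJ)/def2-SVP to PBE0-D3(BJ)/def2-TZVP//B3LYP-D3(BJ)/def2-SVP lowers the barrier, counted from the reactant at its lowest located minimum, by 5.8 kcal/mol. Then, in electronic energy in the gas phase, the change from B3LYP-D3(BJ)/def2-SVP to ωB97X-D/def2-SVP//B3LYP-D3(BJ)/def2-SVP moves the barrier, counted from the reactant at its lowest located minimum, by 0.7 kcal/mol, which counts as about the same.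

That leaves where the step leads: to `[CH2:7]=[C:3](CC1OCCO1)[O:2][SiH3:6]`, with the silicon on O2. We write a -4.8 kcal/mol reaction energy in electronic energy between the minima at the two ends of the path at B3LYP-D3(BJ)/def2-SVP in the gas phase. The step closes with a -7.9 kcal/mol reaction energy in electronic energy between the minima at the two ends of the path at ωB97M-V/def2-TZVP//B3LYP-D3(BJ)/def2-SVP in the gas phase.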